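A: How high is the barrier to turning the ring in these molecules?

B: Begin with the drawings, and with where the numbers come from. Both geometries and energies are those of the neural network potential OrbMol v2.

A: Here is `C(NC)(=O)/C=C(\c1ccccc1)c1ccc2n[c:1]([NH2:3])[c:2]([n:6]2c1)-[c:8]1[c:7](ccc(F)[cH:5]1)F`, case A. The bond C2-C8 joins a fused ring system, with a nitrogen at the ring junction, to a benzene ring. Around C2-C8 of case A, N6 belongs to a fused ring, C1 bears an amino group, C5 bears a hydrogen and C7 bears a fluorine. Another fluorine sits on the benzene ring, on the carbon bonded to C5.

B: Next comes `c1(C(F)(F)F)nccc(OCc2n[n:10]3c(c2)nc([cH:16][c:11]3-[c:9]2[c:15]([F:13])cc(F)c[cH:14]2)C(N)=O)c1`, case B. The bond C9-C11 joins a benzene ring to the six-membered half of a fused system. Next to the axis of case B, N10 belongs to a fused ring, C16 bears a hydrogen, C15 bears a fluorine and C14 bears a hydrogen. Another fluorine sits on the benzene ring, opposite C9.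

A: Last is `O(C)c1ccc(cc1)-c1cc2o[c:24]([c:19](-[c:18]3[c:22](Cl)ccc[cH:23]3)[c:20]2c(c1)[O:17]C(=O)C)N`, case C. The bond C19-C18 joins a benzene ring to the furan ring of a fused system. Next to the axis of case C, C24 bears an amino group, C20 belongs to a fused ring, C23 bears a hydrogen and C22 bears a chlorine. The acetate oxygen O17 sits on the ring carbon bonded to C20.

B: Each shows the passage of two joined aromatic rings through one plane.

A: Going through the plane brings C1 of case A past C5 and N6 past C7. Going through the plane brings C15 of case B past C16 and C14 past N10. Going through the plane brings C20 of case C past C23 and C24 past C22.

B: How far do the rings turn on the way?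

A: The angle between the two ring planes of case A reads 5° at the transition state, against about 50° at the start and about 50° at the end. The twist of one ring against the other of case B reads 1° in the transition structure, against about 50° at the start and about 50° at the end. The twist of one ring against the other of case C is about 60° at the start, 6° at the saddle and about 70° at the end.

B: And the tightest contacts?

A: Where C1 of case A passes C5, H3···H5 closes to 1.92 Å at the saddle point. At the transition state, where C15 of case B meets C16, F13···H16 is down to 1.99 Å. Where C20 of case C passes C23, the nearest approach is O17···H23 at 1.95 Å.

B: Away from the axis, case A carries an amide on an alkene chain with a phenyl group. Case B carries an amide and an ether link to a pyridine ring, and case C a methoxyphenyl group. These molecules differ in more than the groups beside the axis.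

A: How do the barriers rank?

B: Gas-phase electronic energy is meant, measured from the starting minimum. The calculation finds a 10.7 kcal/mol barrier for case A. Each barrier comes from one starting conformer only. It then gives a 5.7 kcal/mol barrier for case B, and a climb of 20.7 kcal/mol to the saddle point for case C. The end of case A lies at 0.5 kcal/mol against the start, which counts as level. A single way over the top was found per molecule, and others may exist. End minus start of case B comes to 0.8 kcal/mol, and the two count as level. The potential stands in for ωB97M-V with def2-TZVPD. End minus start of case C comes to 0.5 kcal/mol, and the two count as level. Ranked by rising barrier: case B, case A, case C.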